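Which bonds and groups differ between the two sides of the step `C[S:6][O:5][C@@H:2](c1ccc(Cl)cc1)[C:3]#[CH:1]>>C[S@:6]([CH:1]=[C:3]=[CH:2]c1ccc(Cl)cc1)=[O:5]`?

On the left, C2 carries a hydrogen, a para-chlorophenyl group and O5, and it is joined to C3, the inner carbon of a terminal alkyne whose outer carbon is C1. O5 links C2 to S6, and S6 bears a methyl group. As drawn, from left to right, this step is a [2,3]-sigmatropic rearrangement of a propargylic sulfenate to an allenyl sulfoxide.

The reactant is a sulfenate with one stereocentre drawn, at C2. The chain S6, O5, C2, C3, C1 has five atoms, and the new bond joins its two ends: C1-S6 forms, and C2-O5 breaks. In the drawing of the product, C1-C3 drops to a double bond and C3-C2 rises to a double bond. These two double bonds make C1, C3 and C2 the allene, with the para-chlorophenyl group and a hydrogen on C2 at one end and S6 and a hydrogen on C1 at the other. O5-S6 rises to a double bond, and O5 is now a terminal oxygen. The product is a sulfoxide: S6 bears O5, the methyl group and C1, and it is the stereocentre drawn on this side.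

The two levels differ in how the energy is computed, not in the structures: the geometries are those of B3LYP-D3(BJ)/def2-SVP; the energies are electronic, in the gas phase; reaction energies are differences between the reactant and the product, each at its lowest located minimum. The reaction energy of this step is -3.4 kcal/mol at M06-2X/def2-TZVP, -5.2 kcal/mol at ωB97M-V/def2-TZVP; that is a shift of -1.8 kcal/mol. Over 138 counted steps of this class, the shift has a median of -2.6 kcal/mol, eight of ten from -3.4 kcal/mol to -1.9 kcal/mol; this step is among those counted and lies over that span. As to a further step of the class, the estimate of the reaction energy at ωB97M-V/def2-TZVP is the value at M06-2X/def2-TZVP less 2.6 kcal/mol, with a margin of 0.8 kcal/mol, as far as that span reaches from the median; what the margin covers is the shift's spread among the counted steps, not the error of either level. For this step the rule yields -3.4 kcal/mol less 2.6 kcal/mol, that is -6.0 kcal/mol; the value computed at ωB97M-V/def2-TZVP is -5.2 kcal/mol; the difference, 0.8 kcal/mol, is inside the margin; without the median shift the two values lie 1.8 kcal/mol apart; a step beyond the span's end nearer the median can still lie inside the margin, which is the span's longer side.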